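`O=[C:7]=[CH2:6].CCO[CH:8]=[CH2:9]>>CCO[CH:8]1[CH2:6][C:7](=O)[CH2:9]1`

`O=[C:7]=[CH:6]F.CCO[CH:8]=[CH2:9]>>CCO[C@H:8]1[C@H:6](F)[C:7](=O)[CH2:9]1`

Taken from left to right as drawn, the one reaction is a [2+2] cycloaddition of a ketene with an alkene to a cyclobutanone and so is the other.

The single change between the two structures is the group on C6: a hydrogen in the hydrogen member, a fluorine in the fluoro member. The left-hand side of each reaction holds two molecules: a ketene, in which C6 is double-bonded to C7 and C7 to oxygen, and ethyl vinyl ether, in which C8 carries the ethoxy group and is double-bonded to C9. The right-hand side holds one molecule, a cyclobutanone with the ring C6, C7, C9, C8. Two bonds are new in it: C6-C8 forms and C7-C9 forms. Of the bonds between carbons drawn double on the left, C6-C7 drops to a single bond and C9-C8 drops to a single bond. The changed group stands on C6 on both sides, directly on an atom whose bonds change, and on the right-hand side that atom is a ring carbon bonded to C7 and C8.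

The same structures, those optimised in the gas phase, are used in both media; two reaction energies within 1.0 kcal/mol of each other are too close to call; otherwise the more negative one is named as the lower; the four reaction energies are electronic energies, computed at B3LYP-D3(BJ)/def2-SVP; one definition serves both members: right-hand side less left-hand side, taken between the separate, relaxed molecules of the two sides.

The reaction energies in the gas phase are -22.8 kcal/mol (the hydrogen member) and -38.3 kcal/mol (the fluoro member); the two differ by 15.5 kcal/mol, with the fluoro member the lower.

In a conductor-like polarizable continuum model of toluene the hydrogen member shows a reaction energy of -23.3 kcal/mol, the fluoro member one of -39.1 kcal/mol; the difference comes to 15.8 kcal/mol, and the lower value belongs to the fluoro member.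

Run the fluoro member's reaction forwards and the hydrogen member's backwards, on paper: the energy of that exchange is the fluoro member's reaction energy less the hydrogen member's.

The shifts from the gas phase to the conductor-like model of toluene are -0.5 kcal/mol (the hydrogen member) and -0.8 kcal/mol (the fluoro member); the difference was -15.5 kcal/mol and becomes -15.8 kcal/mol: a change of 0.3 kcal/mol.

For 45 pairs from 58 reactions of the class, a pair's difference changes by a median of 0.3 kcal/mol, against 0.8 kcal/mol for a reaction energy alone, both as sizes; in eight pairs out of ten the change is 0.4 kcal/mol or less; ranking is possible in the gas phase for 39 pairs: in the conductor-like model of toluene the ranking comes out the same in 39, opposite in none, too close to call in none; this pair is part of that count.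

Given a further pair from this class, take the difference as it stands in the gas phase and use that value in the conductor-like model of toluene: eight pairs out of ten stay within 0.4 kcal/mol; of the 39 ranked pairs the ranking survives in 39; one reaction energy alone shifts by 0.8 kcal/mol in the median, at least double the 0.3 kcal/mol of a difference; agreement between the two settings is counted; the accuracy of the continuum model is a separate matter.

In this pair the difference changes by 0.3 kcal/mol, within the rule's 0.4 kcal/mol; the ranking is the same both times: the fluoro member lies lower in the gas phase and in the conductor-like model of toluene.

How often such an estimate holds was counted on some computed cases of the class; for further cases it may hold less often.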